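Read the drawn reactant `CN[C:7](=[O:2])[NH:4][CH3:6]` before anything else. The central carbon C7 carries the carbonyl oxygen O2 and two nitrogen atoms, and each nitrogen bears one hydrogen and one methyl group. N4 is one of these nitrogens, and C6 is its methyl carbon. In the product `[H]/[N:4]=[C:7](\NC)[O:2][CH3:6]` the same methyl carbon sits on O2. So N4-C6 breaks and O2-C6 forms. As drawn, C7-O2 drops to a single bond and C7-N4 rises to a double bond. The second methylamino group on C7 is the same on both sides.

What would one expect from the structures alone? The forecaster reasoned that the methyl carbon has to bond to both heteroatoms from the same side of a four-membered ring. It reasoned that orbital overlap would then be poor and that the barrier should be very costly. The forecaster thought that the second methylamino group would help only slightly. The forecaster pictured the methyl carbon bridging the gap between N4 and O2, with both partial bonds expected to be long. It expected the transition state to be cation-like at the methyl group, so that N4-C6 should be further along than O2-C6.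

Bond orders (Wiberg, IAO basis) and IAO charges are ours, at B3LYP-D3(BJ)/def2-SVP on the geometries of the data set of Grambow, Pattanaik and Green, as is any energy named at that level. The saddle point and the energies at B97-D3/def2-mSVP are that set's own: electronic energies with zero-point energy in the gas phase, each side as the set optimised it. The set checked that the motion of the imaginary mode fits the bonds that change, and it reports no path followed down from the saddle point.

At the saddle point the reacting atoms C7, N4, C6 and O2 form a ring of four atoms. The optimised structure there has lengths of 2.07 Å for O2-C6 and 2.15 Å for N4-C6 at the transition state. For scale, the calculation has N4-C6 measuring 1.46 Å in the reactant and O2-C6 measuring 1.44 Å in the product. For the forming bond, the blind forecast of 1.95 Å for O2-C6 at the transition state was 0.12 Å too short, which counts as a hit. The forecast of 2.10 Å for N4-C6 was 0.05 Å too short, which counts as a hit.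

How far has each bond come? The bond orders show a bond order of 0.41 for O2-C6 and a bond order of 0.44 for N4-C6. As shares of the whole change, O2-C6 has made 43% of its change in bond order, and N4-C6 has made 57% of its change in bond order. Turning to the two bonds side by side: the blind forecast that N4-C6 would be further along than O2-C6 at the transition state has the numbers leaning in its favour: they put N4-C6 ahead, though not by enough on every measure for a firm call. As to where the transition state stands between the two sides, the saddle point is central.

Where does the charge sit? Nitrogen appears as N4 with a charge of -0.36 e in the reactant and as N4 with a charge of -0.54 e at the transition state. The methyl carbon appears as C6 with a charge of -0.27 e in the reactant and as C6 with a charge of -0.19 e at the transition state.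

How high is the climb? The calculation finds a 67.7 kcal/mol barrier above the reactant. On this energy, the blind forecast of 75.0 kcal/mol for the barrier was 7.3 kcal/mol too high. Comparing the two sides yields a reaction energy that comes to 21.9 kcal/mol. For the way back there is a reverse barrier above the product that comes to 45.8 kcal/mol.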